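Bonds to make and break in `FC(F)(F)[C:9]1=[C:7](c2ncco2)[C:1](=[O:5])[C:8](=[O:2])[O:3]1>>[O+:2]#[C-:8].FC(F)(F)[C:9](=[O:3])[C:7](c1ncco1)=[C:1]=[O:5]`: O3-C8 and C8-C1 break, and no bond forms between atoms that start out unbonded; everything else is a change of order along the atoms that stay joined.

The step drawn here, read from left to right, is a loss of carbon monoxide from a furan-2,3-dione to an alpha-oxoketene.

Notes on the reactant, `[O:2]=[C:8]1[O:3][C:9](C(F)(F)F)=[C:7](c2ncco2)[C:1]1=[O:5]`. It is a five-membered ring made of O3, C8, C1, C7 and C9, with one oxygen and four carbons. Going round: O3 is the ring oxygen, bonded to C8 and C9. C8 carries the carbonyl oxygen O2, so O3, C8 and O2 make up a cyclic ester. C1 is a ketone carbon carrying O5, and it sits directly beside C8, which gives two adjacent carbonyl groups. C7 and C9 are the two ends of the ring's carbon-carbon double bond.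

Now the substituents, as drawn. C9 bears a trifluoromethyl group and is bonded to the ring oxygen O3. C7 bears an oxazole ring, attached through the oxazole carbon that stands between that ring's nitrogen and its oxygen. C7 is also bonded to C1, so the oxazole sits right next to the ketone carbon. None of the five ring atoms carries a hydrogen.

Now what has to happen. C8 leaves with O2 and takes neither of its two ring neighbours along, which is why both O3-C8 and C8-C1 appear on the list of breaking bonds. The departing fragment is `[C-:8]#[O+:2]`, and C8-O2 rises to the triple bond of carbon monoxide as drawn.

The remaining chain opens into `[O:5]=[C:1]=[C:7]([C:9](=[O:3])C(F)(F)F)c1ncco1`. O3-C9 rises to a double bond, so O3 ends up as a ketone oxygen on the carbon bearing the trifluoromethyl group. C7-C9 drops to a single bond. C1-C7 rises to a double bond, and that makes C1 the central carbon of the ketene unit. C1-O5 is drawn as a double bond on both sides. The oxazole stays on C7 throughout, and the trifluoromethyl group stays on C9.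

At B3LYP-D3(BJ)/def2-SVP in the gas phase: electronic energies, counted from the minimum at the reactant end of the path; a bond's progress is the share made of its change in Wiberg bond order between the path's two ends.

27.2 kcal/mol is the barrier, +16.8 kcal/mol the reaction energy.

The saddle point has O3-C8 at 2.14 Å (bond order 0.20) and C8-C1 at 2.06 Å (bond order 0.37).

On the mean the two breaking bonds have come 69% of their way at the saddle point; the 158 steps of its class computed alike show a median of 69%, eight of ten between 65% and 74%: this step lies inside that span.

Cut in two at their median reaction energy, +18.8 kcal/mol, these steps part so: the less uphill half has its saddle points at a median of 67%, the other half at 72%: in this class the bonds have come less far at the saddle points of the less uphill steps; this step is of the less uphill half.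

Three classes computed alike, in the order of their median reaction energies, each with that median and with the median of how far the bonds have come at its saddle points: 258 steps of the kind a 1,3-dipolar cycloaddition of an azomethine ylide to an alkene: -43.0 kcal/mol, 27%; 657 steps of the kind a 1,3-dipolar cycloaddition of a diazo compound to an alkene: -23.3 kcal/mol, 34%; this step's own class, 158 steps: +18.8 kcal/mol, 69%.

In 78 of every 100 steps of this step's class the bond that stands in O3-C8's place is further along at the saddle point than the one in C8-C1's, in 0 the other way round; in 22 the two are level or no call can be made; in this step O3-C8 is the further along. This step's reaction energy is better taken from ωB97M-V/def2-TZVP, which on the same geometries gives +9.1 kcal/mol. At ωB97M-V/def2-TZVP the median reaction energy for this step's class would be about +12 kcal/mol in place of +18.8 kcal/mol. At ωB97M-V/def2-TZVP the median reaction energy for the 1,3-dipolar cycloaddition of an azomethine ylide to an alkene would be about -52 kcal/mol in place of -43.0 kcal/mol. At ωB97M-V/def2-TZVP the median reaction energy for the 1,3-dipolar cycloaddition of a diazo compound to an alkene would be about -31 kcal/mol in place of -23.3 kcal/mol.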